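Which bonds have to be made and broken in `C[C:7]#[CH:9].Clc1ccccc1[S:1][OH:3]>>C/[CH:7]=[CH:9]/[S@:1](c1ccccc1Cl)=[O:3]`? C7-H3 and C9-S1 form, and O3-H3 breaks.

The step drawn here, read from left to right, is a syn addition of a sulfenic acid to an alkyne over five centres, giving the vinyl sulfoxide.

What are the two molecules? One is propyne, `[CH:9]#[C:7]C`: C7 carries the methyl group, C9 carries a hydrogen atom, and C7-C9 is the triple bond between them. The other is a sulfenic acid, `[OH:3][S:1]c1ccccc1Cl`: S1 has two single bonds, one to O3 and one to a benzene ring, and O3 carries H3. The ring bears a chlorine atom on the carbon next to the one bonded to S1.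

What is new in the product, `C/[CH:7]=[CH:9]/[S@@:1](=[O:3])c1ccccc1Cl`? C7 now bears the methyl group and the former H3, C9 bears its own hydrogen and S1, and C7-C9 is a double bond, drawn with the methyl group and S1 on opposite sides. The sulfur, drawn as a stereocentre, now has a double bond to oxygen.

In the steps of this class two molecules meet at the saddle point; either barrier is a height above the separated molecules; energies, harmonic frequencies and geometries are from B3LYP-D3(BJ)/def2-SVP, gas phase.

A barrier with zero-point energy is the electronic barrier plus the change in the energy that vibrations retain at absolute zero.

This step's barrier is 10.9 kcal/mol in electronic energy and 9.4 kcal/mol with zero-point energy: a correction of -1.5 kcal/mol.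

The corrections of 338 counted steps of the class have a median of -1.3 kcal/mol; four fifths lie from -1.6 kcal/mol to -0.7 kcal/mol; the step told here lies inside that range.

On a further step of the class take 1.3 kcal/mol off the electronic barrier and keep a margin of 0.6 kcal/mol: that held in at least four of five counted steps.

Here: 9.6 kcal/mol with the median correction, 9.4 kcal/mol by the calculation: 0.2 kcal/mol apart, inside the margin.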